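What did the forecaster have in hand, and what was missing? It had the drawn structures, the list of bonds that change, and the question. It had no energy, no length, no bond order. The starting molecule is `[H]/[N:6]=[CH:5]/[O:4][C:1](=O)[NH2:9]`, and it falls apart into `O=[C:1]=[NH:9]` and `[NH2:6][CH:5]=[O:4]`. Three changes can be read off the drawing. N6-H9 forms. N9-H9 breaks. C1-O4 breaks. The atoms N9, H9, N6, C5, O4 and C1 close a ring of six at the transition state.

How did the forecaster get from there to a barrier? The forecaster reasoned that a ring of six atoms for the hydrogen transfer would be easier than a ring of four. It reasoned that two sigma bonds would still have to give way at once, with a new pi bond and a new bond to hydrogen expected as the only compensation. The forecaster assumed that conjugation through the carbamate would stabilise the starting molecule. From these points it expected its barrier.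

And the geometry? The forecaster thought that a fragmentation of this kind should be fairly synchronous. It expected C1-O4 to be well stretched and the hydrogen to be roughly midway. The forecaster judged that the breaking bonds would be neither untouched nor gone, so it expected a central transition state.

What has to be known before any of this can be weighed? To begin with, where the atoms stand at the saddle point. The calculation gives 1.17 Å for N6-H9 and 1.41 Å for N9-H9 and 1.66 Å for C1-O4 at the transition state. What were the two breaking bonds at the start? The calculation gives N9-H9 at 1.02 Å at the reactant end of the path and C1-O4 at 1.42 Å. Which motion carries the molecule over the top? The saddle point has a single imaginary frequency of 792i cm-1, and of the stretching of the three forming and breaking bonds in the imaginary mode, N9-H9 makes up 61%. For the heavy-atom bond, of the stretching of the three forming and breaking bonds in the imaginary mode, C1-O4 makes up 4%.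

On what scale can the three bonds be set side by side? A word on terms comes here: by bond order is meant the Wiberg bond order in the IAO basis, by charge the IAO charge, at B3LYP-D3(BJ)/def2-SVP. On that scale, N9-H9 stands at 62% of its change in bond order at the transition state, and N6-H9 stands at 61% of its change in bond order. For the carbon-oxygen bond, C1-O4 stands at 38% of its change in bond order. The step is thus less synchronous than the forecaster expected, with the hydrogen transfer ahead of the breaking of C1-O4. Over all three, the three forming and breaking bonds have made 54% of their change in bond order on average. Does the hydrogen carry a different charge on its way across? The calculation gives 0.28 e on H9 at the reactant end of the path and 0.28 e on H9 at the transition state. As for the shape of the route, the path has a single stage.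

Now the height. An energy needs its convention stated: barriers are counted from the minimum at the reactant end of the path; unless something else is named they are given in electronic energy, in the gas phase, at ωB97M-V/def2-TZVP//B3LYP-D3(BJ)/def2-SVP. The calculation gives a 17.5 kcal/mol barrier in electronic energy above the minimum at the reactant end of the path at ωB97M-V/def2-TZVP//B3LYP-D3(BJ)/def2-SVP in the gas phase. Between the two ends it gives a reaction energy of -0.9 kcal/mol in electronic energy between the minima at the two ends of the path at ωB97M-V/def2-TZVP//B3LYP-D3(BJ)/def2-SVP in the gas phase.

What became of each guess? On the height, the blind forecast of 33.0 kcal/mol for the barrier in electronic energy above the minimum at the reactant end of the path at ωB97M-V/def2-TZVP//B3LYP-D3(BJ)/def2-SVP in the gas phase came out 15.5 kcal/mol too high. On the bond from which the hydrogen departs, the blind forecast of 1.28 Å for N9-H9 at the transition state came out 0.13 Å too short, which counts as a hit. On the bond between the two fragments, the forecast of 1.90 Å for C1-O4 came out 0.24 Å too long. On the place of the saddle point along the route, the blind forecast that the transition state would be central holds: this is a central transition state.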